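Which bonds are made and lost in the step `C[SiH:2](C)[O:4]/[CH:6]=[CH:3]\[CH:9]=[N:5]\c1ccncc1>>C[SiH:2](C)[N:5](c1ccncc1)/[CH:9]=[CH:3]\[CH:6]=[O:4]`, and what sits at its reacting atoms?

As drawn, from left to right, this step is a 1,5-shift of a silyl group from oxygen to nitrogen.

Si2 carries two methyl groups and one hydrogen, and in the reactant its fourth bond goes to O4. The other neighbour of O4 is C6, which bears one hydrogen and is joined by a double bond to C3. C3 also bears one hydrogen and is joined by a single bond to C9. C9 bears one hydrogen as well and is the imine carbon, with a double bond to N5. N5 carries a pyridine ring, attached through the ring carbon para to the ring nitrogen. The reactant holds a silyl enol ether and an imine in one chain.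

The product holds an enamine and an aldehyde in one chain. Its nitrogen N5 is bonded to Si2, C9 and the pyridine ring, and its aldehyde carbon is C6. N5-Si2 forms and O4-Si2 breaks. C6-O4 rises to a double bond, and C9-C3 rises to a double bond. N5-C9 drops to a single bond, and C3-C6 drops to a single bond.

One set of geometries, optimised at B3LYP-D3(BJ)/def2-SVP, serves both levels; the energies are electronic, in the gas phase; by reaction energy is meant the difference between the reactant and the product, each at its lowest located minimum. This step's reaction energy is 2.7 kcal/mol at B3LYP-D3(BJ)/def2-SVP and 4.2 kcal/mol at B3LYP-D3(BJ)/def2-TZVP: the reaction energy shifts by +1.5 kcal/mol. Over 38 counted steps of this class, the shift has its median at +1.5 kcal/mol; +1.1 kcal/mol to +2.2 kcal/mol holds eight of ten; this step, one of those counted, lies inside that span. As to a further step of the class, add 1.5 kcal/mol to its reaction energy at B3LYP-D3(BJ)/def2-SVP to estimate the one at B3LYP-D3(BJ)/def2-TZVP, usually to within 0.7 kcal/mol, that span's farthest reach from its median; the margin is on the shift between the two levels alone, not on how accurate either level is. On this step 2.7 kcal/mol plus 1.5 kcal/mol gives 4.2 kcal/mol, which is the value computed at B3LYP-D3(BJ)/def2-TZVP to the tenth; without the median shift the two values lie 1.5 kcal/mol apart.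

How often such an estimate holds was counted on some computed cases of the class; for further cases it may hold less often.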